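`C[C:1]1(C)[O:3][CH:6]=[C:7]1F>>C[C:1](C)=[C:7](F)[CH:6]=[O:3]`

`COc1ccc([C:7]2=[CH:6][O:3][C:1]2(C)C)cc1>>COc1ccc([C:7]([CH:6]=[O:3])=[C:1](C)C)cc1`

Each of the two reactions drawn here, read from left to right, is a four-electron ring opening of a 2H-oxete.

The single change between the two structures lies on C7: a fluorine atom in the fluoro member, a 4-methoxyphenyl group in the 4-methoxyphenyl member. In that aryl group a ring carbon is bonded to C7, and the methoxy group stands on the ring carbon opposite it. All else is common to both reactants. Each is built on a four-membered ring of one oxygen and three carbons. Around this ring the atoms run C1, O3, C6, C7 and back to C1; C1 carries two methyl groups, C6 carries one hydrogen, and C6 and C7 share the double bond. In both members O3-C1 breaks, and no new bond forms between separate atoms. O3-C6 rises to a double bond, C7-C1 rises to a double bond, and C6-C7 drops to a single bond. The varied group stands on C7, which is neither end of the breaking bond and lies next to C1, its carbon end. Each product is an open-chain aldehyde: C6 carries O3 as its carbonyl oxygen, and C7 keeps the varied group and is double-bonded to C1, which keeps both methyl groups.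

The two barriers have the same kind of zero: the reactant at its lowest located minimum; which barrier is the lower is said only for gaps over 1.0 kcal/mol; the energies at both levels rest on the geometries optimised at B3LYP-D3(BJ)/def2-SVP; the numbers compared are electronic energies in the gas phase.

At M06-2X/def2-TZVP the barrier is 32.2 kcal/mol for the fluoro member and 31.1 kcal/mol for the 4-methoxyphenyl member; the 4-methoxyphenyl member's is the lower by 1.1 kcal/mol.

At ωB97M-V/def2-TZVP one finds a barrier of 29.6 kcal/mol for the fluoro member and of 28.6 kcal/mol for the 4-methoxyphenyl member; at 1.0 kcal/mol apart the two are too close to call.

The barriers move by -2.6 kcal/mol for the fluoro member and by -2.5 kcal/mol for the 4-methoxyphenyl member between M06-2X/def2-TZVP and ωB97M-V/def2-TZVP; with its sign, as the 4-methoxyphenyl member's barrier less the fluoro member's, the gap reads -1.1 kcal/mol and then -1.0 kcal/mol: a move of 0.1 kcal/mol.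

For the 368 pairs counted in this class, which 264 reactions make up, barriers move by 2.6 kcal/mol in the median, gaps by 0.2 kcal/mol, each taken without its sign; in eight of ten pairs the gap moves by 0.4 kcal/mol at most; where the gap is called at M06-2X/def2-TZVP, in 296 pairs, the order holds at ωB97M-V/def2-TZVP in 288, turns in none and is too close to call in 8; the count takes in this pair too.

Turning to a further pair of the class, the estimate of the gap at ωB97M-V/def2-TZVP is the gap at M06-2X/def2-TZVP, to within 0.4 kcal/mol in eight cases of ten; a barrier by itself moves by 2.6 kcal/mol in the median, at least twice as far as a gap (0.2 kcal/mol); what is counted is what the change of level does to a pair's gap, not the error of either level.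

With 0.1 kcal/mol, the move of this pair's gap lies within the allowance of 0.4 kcal/mol; and the order that is called at M06-2X/def2-TZVP cannot be called at ωB97M-V/def2-TZVP.

How often such an estimate holds was counted on some computed cases of the class; for further cases it may hold less often.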